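The forecaster had before it two drawn molecules, the bonds that change between them and the product, and nothing numerical: no geometry, no orbital energy, no charge. The reaction is `CO[c:9]1[cH:6][cH:3]o[cH:5]1.C/[CH:7]=[CH:1]/[N+](=O)[O-]>>CO[C:9]1=[CH:6][C@@H:3]2O[C@H:5]1[C@@H:1]([N+](=O)[O-])[C@@H:7]2C`, and partner A is `CO[c:9]1[cH:6][cH:3]o[cH:5]1`, which bears C3, C5, C6 and C9, and partner B is `C/[CH:7]=[CH:1]/[N+](=O)[O-]`, which bears C1 and C7. In partner A a five-membered ring holds one oxygen atom, flanked by C3 and C5, and C9 carries a methoxy group. In partner B the nitro group stands on C1 and a methyl group on C7. Two new bonds are drawn in the product. C3-C7 forms and C5-C1 forms, so a bicyclic ether with an oxygen bridge results. Within what was the ring of partner A, C6-C9 rises to a double bond, while C7-C1 drops to a single bond. The reacting atoms make up a ring of six atoms at the saddle point, and the path considered is the exo one.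

From these drawings the forecaster reasoned that the nitro group would leave C7 the more electrophilic end of partner B. It reasoned that the methoxy group would push electron density toward C5, and that the ring oxygen would lend density to both C3 and C5. The forecaster concluded that the best terminus of the one partner would not meet the best terminus of the other. It therefore expected C3-C7 to be the shorter of the two forming contacts at the saddle point and C5-C1 to be the longer one. The forecaster thought that the saddle point would be reached before the greater part of the geometric change, and it expected both forming bonds to be still long there. On the energy, the forecaster argued that partner A would have to give up the stabilisation of its delocalised ring, and that the polarised partner B should pull the barrier down again. It weighed the one against the other and guessed a barrier accordingly.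

The geometry comes first. The optimised saddle point has a C3-C7 distance of 1.98 Å at the transition state, against a C3-C7 distance of 1.57 Å at the product end of the path. For this contact, the blind forecast of 2.15 Å for C3-C7 at the transition state came out 0.17 Å too long. The other new bond appears with a C5-C1 distance of 2.26 Å, and it ends at a C5-C1 distance of 1.56 Å at the product end of the path. The blind forecast of 2.50 Å for C5-C1 at the transition state came out 0.24 Å too long.

How far the bonding itself has come is a separate question from distance, and it needs a convention: the charges are IAO charges and the bond orders are of Wiberg's kind, in the IAO basis, at B3LYP-D3(BJ)/def2-SVP. By that count C3-C7 has made 55% of its change in bond order at the transition state, and C5-C1 has made 35% of its change in bond order. The pair is described jointly by a synchronicity of 0.78 at the transition state, and on average the two forming bonds stand at 45% of their change in bond order at the transition state. As to where on the path the saddle point lies, the blind forecast that the transition state would be early does not hold: the transition state is central.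

The frontier orbitals of the separate partners say in which direction charge can flow: the gap from the HOMO of partner A to the LUMO of partner B at B3LYP-D3(BJ)/def2-SVP, 3.5 eV, is smaller than the gap from the HOMO of partner B to the LUMO of partner A at B3LYP-D3(BJ)/def2-SVP, 8.3 eV. At the saddle point itself partner A has given up 0.22 e of charge at the transition state.

The energies remain, and here too a convention is stated once: unless something else is named, an energy here is an electronic energy at PBE0-D3(BJ)/def2-TZVP on geometries from B3LYP-D3(BJ)/def2-SVP in the gas phase, and a barrier is counted from the separated molecules. A decomposition is available at the level of the geometry, where the 21.7 kcal/mol of electronic energy to distort partner A, the 16.9 kcal/mol of electronic energy to distort partner B and the electronic interaction energy of -24.5 kcal/mol between them add up to the barrier of 14.1 kcal/mol in electronic energy above the separated molecules at B3LYP-D3(BJ)/def2-SVP in the gas phase. Across the whole step the calculation finds a reaction energy in electronic energy between the separate, relaxed molecules of the two sides at PBE0-D3(BJ)/def2-TZVP//B3LYP-D3(BJ)/def2-SVP in the gas phase that comes to -20.0 kcal/mol. The climb to the saddle point is a barrier in electronic energy above the separated molecules at PBE0-D3(BJ)/def2-TZVP//B3LYP-D3(BJ)/def2-SVP in the gas phase that comes to 13.5 kcal/mol. Against that figure, the blind forecast of 18.0 kcal/mol for the barrier in electronic energy above the separated molecules at PBE0-D3(BJ)/def2-TZVP//B3LYP-D3(BJ)/def2-SVP in the gas phase came out 4.5 kcal/mol too high.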